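`c1ccc(OC[C@:4]2([Cl:3])[N:6]=[N:7]2)cc1`

C4-N6 and C4-N7 are the two bonds that have to break, and you find both in the reaction as drawn: `c1ccc(OC[C@:4]2([Cl:3])[N:6]=[N:7]2)cc1>>c1ccc(OC[C:4][Cl:3])cc1.[N:6]#[N:7]`. The step drawn here, read from left to right, is a loss of dinitrogen from a diazirine to a carbene. What do you have on the left? One molecule, `c1ccc(OC[C@:4]2([Cl:3])[N:6]=[N:7]2)cc1`, and it holds a three-membered ring. The ring is made of C4, N6 and N7: one carbon and two nitrogens. N6 and N7 are joined to each other by a double bond, and each has a single bond to C4. Neither nitrogen carries a hydrogen or a substituent. What sits at C4? You can count four bonds there: the two ring bonds, one to Cl3, and one to a methylene carbon outside the ring. That methylene carbon bears an oxygen, and the oxygen bears an unsubstituted phenyl ring. The phenyl ring, the oxygen and the methylene carbon appear on both sides of the arrow with the same connections. Does anything join two atoms that were apart on the left? Look across the arrow and you find nothing of the kind. What stands on the right, then? Two separate molecules. N6 and N7 leave as `N#N`, with a triple bond between them and nothing else on either atom. The other molecule is `[Cl:3][C:4]COc1ccccc1`: the three-membered ring is gone, and C4 is a carbene carbon bearing Cl3 and the methylene carbon.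

Counted from the reactant at its lowest located minimum: electronic energies, gas phase, geometries from B3LYP-D3(BJ)/def2-SVP throughout. -0.2 kcal/mol: by so much this step's barrier moves from B3LYP/def2-SVP, 33.7 kcal/mol, to B3LYP-D3(BJ)/def2-SVP, 33.5 kcal/mol. Eight of ten of the 53 steps of its class computed alike show a move between -0.9 kcal/mol and +0.6 kcal/mol, with a median of -0.3 kcal/mol: this step lies inside that span. Between B3LYP/def2-SVP and B3LYP-D3(BJ)/def2-SVP the class's median move is small, -0.3 kcal/mol: on a next step of this class computed alike it is the allowance that counts: 0.9 kcal/mol around the barrier at B3LYP/def2-SVP with the median added, as in eight of ten or more of these steps. For this step the sum is 33.4 kcal/mol and the barrier at B3LYP-D3(BJ)/def2-SVP 33.5 kcal/mol: 0.1 kcal/mol apart, within the allowance; with nothing added the two barriers lie 0.2 kcal/mol apart; this step is one of the 53 steps counted.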